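At the reactant end of the path stand two molecules, the diazo compound `COC(=O)C=[N+]=[N-]` and the alkyne `C#CCCCC`, and no bond joins them. The step as drawn, with labels on the reacting atoms, is `COC(=O)[CH:9]=[N+:7]=[N-:1].CCCC[C:5]#[CH:8]>>CCCC[C:5]1=[CH:8][N:1]=[N:7][C@@H:9]1C(=O)OC`. The step drawn here, read from left to right, is a 1,3-dipolar cycloaddition of a diazo compound to an alkyne.

In the diazo compound, C9 carries one hydrogen and the ester group and is drawn with a double bond to N7; N7 bears the formal positive charge and is doubly bonded in turn to the terminal N1, which bears the formal negative charge. In the alkyne, a triple bond joins C5, which carries the butyl chain, to C8, which carries the hydrogen. Two bonds form, C9-C5 and N1-C8, so a ring of five atoms closes, made up of C9, N7, N1, C8 and C5. In the drawn product `CCCC[C:5]1=[CH:8][N:1]=[N:7][C@@H:9]1C(=O)OC`, C9 is a saturated ring carbon that keeps its hydrogen and its ester group. C9-N7 drops to a single bond. C5-C8 is drawn triple on the left and double on the right. Three matters remain open from the drawings alone: where along the path the transition state lies, how high the barrier is, and how far the two forming bonds have come at that point.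

Throughout, unless the sentence names something else, read every energy as electronic energy at B3LYP-D3(BJ)/def2-SVP in the gas phase and every barrier as measured from the complex of the two partners. Bond orders are Wiberg bond orders in the IAO basis.

The two pairs of atoms to watch are C9 with C5 and N1 with C8. 3% of the way along the stretch of the path in which the bonds change, the electronic energy at B3LYP-D3(BJ)/def2-SVP in the gas phase lies 14.0 kcal/mol above the complex of the two partners; C9-C5 measures 2.62 Å (bond order 0.06), N1-C8 measures 2.50 Å (0.07).

Where does the transition state lie? The transition state is reached at 35% of the stretch of the path in which the bonds change. The shape there is s-trans: the non-reacting carbonyl group on C9 has its oxygen on the side of its bond to C9 away from the double bond C9-N7.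

How high is the barrier? The calculation finds a 22.9 kcal/mol barrier above the complex of the two partners, in electronic energy at B3LYP-D3(BJ)/def2-SVP in the gas phase. Beside it stands a 25.6 kcal/mol barrier above the complex of the two partners, in electronic energy at ωB97M-V/def2-TZVP//B3LYP-D3(BJ)/def2-SVP in the gas phase.

How far have the two forming bonds come at the saddle point? At the transition state the two forming bonds stand, on average, at 29% of their change in bond order; under 40% counts as early and over 60% as late, so it is early; the per cent of the stretch measures something else, the place on the way. The pairs to read at this point are again C9 with C5 and N1 with C8. 35% of the way along the stretch of the path in which the bonds change, the electronic energy at B3LYP-D3(BJ)/def2-SVP in the gas phase lies 22.9 kcal/mol above the complex of the two partners; C9-C5 measures 2.28 Å (bond order 0.29), N1-C8 measures 2.18 Å (0.32).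

The point at 35% of that stretch is not the path's end: its energy stands 60.9 kcal/mol above the minimum at the product end of the path. For the step as a whole there stands a reaction energy that comes to -38.0 kcal/mol between the minima at the two ends of the path, in electronic energy at B3LYP-D3(BJ)/def2-SVP in the gas phase. The path runs in one stage.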